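How far along its path does the saddle point of this step lie, how does that go with the reaction energy inside its class and from class to class, and does this step go with its class? The ring of atoms in which the bonds change is read from the labelled reaction `C=C[N:1]=[N+:8]=[N-:9].CC/[CH:4]=[CH:6]/C=O>>C=C[N:1]1[N:8]=[N:9][C@H:6](C=O)[C@H:4]1CC`: N1, N8 and N9 of the azide and C4 and C6 of the alkene are the reacting atoms, and at the saddle point these five form a ring. The step drawn here, read from left to right, is a 1,3-dipolar cycloaddition of an azide to an alkene.

The azide is a chain of three nitrogens, N1, N8 and N9, drawn with a formal plus charge on N8 and a formal minus charge on N9. N1 carries a vinyl group, whose two carbons bear no labels and keep their double bond as drawn. The alkene is also an aldehyde: C6 carries the formyl group, C4 carries an ethyl group, and each of these two carbons also holds one hydrogen. The ethyl and formyl groups stand trans across the double bond between C4 and C6 as drawn.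

Two bonds form. N1-C4 forms between the nitrogen with the vinyl group and the carbon with the ethyl group, and N9-C6 forms between the terminal nitrogen and the carbon with the formyl group. No bond breaks as drawn. N1-N8 drops to a single bond, and C4-C6 drops to a single bond. N8-N9 is drawn as a double bond on both sides of the arrow.

The product is drawn with no formal charges and holds a ring of five atoms: three nitrogens in a row and two carbons. N1 has three neighbours, namely C4, N8 and a carbon of the vinyl group, so the vinyl group stands on a ring nitrogen next to C4. The formyl group stands on C6, next to N9, and the ethyl group stands on C4, next to N1. C4 and C6 are neighbouring ring carbons, each drawn as a stereocentre with one hydrogen.

At B3LYP-D3(BJ)/def2-SVP in the gas phase: electronic energies, counted from the complex of the two partners; a bond's progress is the share made of its change in Wiberg bond order between the path's two ends. The barrier comes to 17.7 kcal/mol, the reaction energy to -17.9 kcal/mol. The saddle point in numbers: N1-C4 2.06 Å (bond order 0.37) and N9-C6 2.26 Å (bond order 0.30). There the two forming bonds have come 34% of their way on the mean; in its class, 434 steps computed alike, the median is 35% and eight of ten lie between 26% and 39%: this step lies inside that span. Of these steps the half with a reaction energy of -21.0 kcal/mol or under has its saddle points at a median of 34%, the other half at 37%: in this class the bonds have come less far at the saddle points of the more downhill steps; this step is of the less downhill half. Over 87 classes computed alike the classes' saddle points lie at a median of 27% in the most downhill third of the classes, by their median reaction energies (-107.9 kcal/mol to -31.5 kcal/mol), of 39% in the middle third and of 51% in the third at the uphill end (-9.5 kcal/mol to +39.7 kcal/mol); this step's class, at -21.0 kcal/mol, stands in the middle third; for related steps textbooks know this direction, the more downhill the earlier the saddle point, as the Hammond postulate. Within 9 points of the median of this step's class: there lie eight of ten or more of its steps, and so much a next step of the class has to allow for; less far the more downhill that next step is.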